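`C[c:4]1[n:3][n:8](-c2cccc(Br)c2)[c:7](=O)[o:6]1`

A methyl group sits on C4, and a bromophenyl group sits on N8, with the bromine meta to the phenyl carbon bound to N8. C7 carries a carbonyl oxygen, and N3 carries no substituent. The step as drawn is `C[c:4]1[n:3][n:8](-c2cccc(Br)c2)[c:7](=O)[o:6]1>>C[C:4]#[N+:3][N-:8]c1cccc(Br)c1.O=[C:7]=[O:6]`. The step drawn here, read from left to right, is a loss of carbon dioxide from a 1,3,4-oxadiazol-2(3H)-one to a nitrile imine.

What is the reactant? It is one neutral molecule built on a five-membered ring of two carbons, two nitrogens and one oxygen. Going round the ring from O6, the atoms are C4, N3, N8 and C7, and C7 closes back on O6. The two nitrogens are neighbours, and O6 stands between the two ring carbons. C4 is bound to O6, N3 and the methyl carbon. C7 is bound to O6, N8 and the carbonyl oxygen.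

Which bonds are lost? C4-O6 breaks and N8-C7 breaks. These two ring bonds share no atom, so the ring is cut into two pieces: C7 and O6 with the carbonyl oxygen on one side, and C4, N3 and N8 with their groups on the other. No bond forms between atoms that were apart in the reactant.

What do the two pieces become? C7-O6 rises to a double bond, and C7 now bears two double bonds to oxygen in the carbon dioxide that departs. C4-N3 rises to a triple bond, the new feature of the other product: C4 bears the methyl group and that triple bond, N3 carries a formal positive charge, and N8, still bound to N3 and to the bromophenyl group, carries a formal negative charge.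

On geometries from B3LYP-D3(BJ)/def2-SVP throughout: electronic energies in the gas phase, with barriers from the reactant at its lowest located minimum. Between M06-2X/def2-TZVP and ωB97M-V/def2-TZVP this step's barrier moves by +0.5 kcal/mol: from 58.8 kcal/mol to 59.3 kcal/mol. Over 54 steps of the class, computed alike, that change has a median of +0.7 kcal/mol; its middle eight tenths run from +0.5 kcal/mol to +1.4 kcal/mol: this step lies at the lower edge of that span. Add the class's median to a barrier at M06-2X/def2-TZVP: in eight of ten or more of these steps the sum lay within 0.7 kcal/mol of the barrier at ωB97M-V/def2-TZVP; on a next step of the class allow for as much. On this step itself 58.8 kcal/mol with the median added gives 59.5 kcal/mol, 0.2 kcal/mol from the 59.3 kcal/mol at ωB97M-V/def2-TZVP: within that allowance; with nothing added the two barriers lie 0.5 kcal/mol apart; this step is one of the 54 steps counted.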